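Two drawn bonds are at stake in `CC(=O)OCc1cc[c:2]([O:5][C:4](C)=[S:3])cc1>>CC(=O)OCc1cc[c:2]([S:3][C:4](C)=[O:5])cc1`: C2-S3 forms and C2-O5 breaks. C2 is a ring carbon, and it holds O5 on the left of the arrow and S3 on the right. C4 carries a methyl group on both sides of the arrow and stays bonded to O5 and S3. In the drawing, O5-C4 rises to a double bond and C4-S3 drops to a single bond. The ring position para to C2 bears a methylene group with an ester group on it, and that part of the molecule is drawn alike on both sides. The step drawn here, read from left to right, is a 1,3 shift of an aryl group from oxygen to sulfur in O-aryl thiono compounds.

The saddle point of this step and the minima on both sides were optimised at B3LYP-D3(BJ)/def2-SVP in gas phase; M06-2X/6-311+G(d,p) and PBE0-D3(BJ)/def2-SVP enter as single points on those structures. How high does the saddle point stand above the reactant at each of these levels? What energy separates the reactant from the product at each? And how far does each single-point barrier lie from the barrier at the level of the optimisation? What follows is electronic energy at B3LYP-D3(BJ)/def2-SVP in the gas phase, with each barrier counted from the reactant at its lowest located minimum, wherever nothing else is named.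

For the passage of the aryl group between the two heteroatoms, the calculation finds a 41.6 kcal/mol barrier above the reactant at its lowest located minimum, in electronic energy at B3LYP-D3(BJ)/def2-SVP in the gas phase. The single point with the first of the other two levels brings a 45.6 kcal/mol barrier above the reactant at its lowest located minimum, in electronic energy at M06-2X/6-311+G(d,p)//B3LYP-D3(BJ)/def2-SVP in the gas phase. The second single point brings a 42.4 kcal/mol barrier above the reactant at its lowest located minimum, in electronic energy at PBE0-D3(BJ)/def2-SVP//B3LYP-D3(BJ)/def2-SVP in the gas phase.

The two ends of the step come next, with the aryl group on oxygen at one end and on sulfur at the other. Computed directly on the optimised minima, the step has a reaction energy that comes to -10.9 kcal/mol between the reactant and the product, each at its lowest located minimum, in electronic energy at B3LYP-D3(BJ)/def2-SVP in the gas phase. The first single point on those minima delivers a reaction energy that comes to -10.7 kcal/mol between the reactant and the product, each at its lowest located minimum, in electronic energy at M06-2X/6-311+G(d,p)//B3LYP-D3(BJ)/def2-SVP in the gas phase. The second one delivers a reaction energy that comes to -11.0 kcal/mol between the reactant and the product, each at its lowest located minimum, in electronic energy at PBE0-D3(BJ)/def2-SVP//B3LYP-D3(BJ)/def2-SVP in the gas phase.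

The remaining question concerns the barriers at the two single points, taken one at a time in the order used above. Set against B3LYP-D3(BJ)/def2-SVP, M06-2X/6-311+G(d,p)//B3LYP-D3(BJ)/def2-SVP raises the barrier, counted from the reactant at its lowest located minimum, by 4.0 kcal/mol; both barriers are in electronic energy in the gas phase. For the second single point, set against B3LYP-D3(BJ)/def2-SVP, PBE0-D3(BJ)/def2-SVP//B3LYP-D3(BJ)/def2-SVP moves the barrier, counted from the reactant at its lowest located minimum, by 0.8 kcal/mol: the two values count as about the same; both barriers are in electronic energy in the gas phase.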